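Notes to self on this one: `C1COc2ccc(C(=O)/[CH:4]=[CH:5]/C(OC)=O)cc21.[cH:7]1[cH:9][cH:2][cH:1]o1>>[CH:2]1=[CH:9][C@@H:7]2[C@H:5]([C@@H:4]([C@H:1]1O2)C(=O)c1ccc2OCCc2c1)C(OC)=O`.

The forecaster's first thought was that furan would make a poor four-carbon partner through C1 and C7. The forecaster had the drawings, the bonds that change, the method and the questions, but no number. It reasoned that the reaction would cost furan the stabilisation of its aromatic ring. The forecaster reasoned that an acceptor on each alkene carbon would lower the empty orbital of the other partner. The aryl ketone on C4 was thought to be the stronger acceptor, which should make C5 the more electrophilic carbon. So the forecaster expected C5-C7 to be the shorter of the two new bonds at the transition state, and C4 would keep more enolate-like character. The ester should pull the other way, so the forecaster expected the imbalance to be moderate. For the barrier, the forecaster reasoned that the attraction between furan and the aryl ketone would be partly lost at the transition state, and it thought this would raise the value. It reasoned that nothing in the gas phase would stabilise a polar transition state. It judged that these costs would offset the strong double activation of the alkene.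

As drawn, the step is a Diels-Alder reaction.

Reading the drawing: in the reactants C4 and C5 are the alkene carbons, with the ketone on C4 and the ester on C5, and C1 and C7 are the furan carbons bonded to oxygen. Between reactants and product, C5-C7 and C4-C1 form, C5-C4 becomes single, C7-C9 and C2-C1 drop to single bonds, and C9-C2 becomes double. Two things to pin down from here: how high the barrier is, and how long each new bond is at the transition state.

Now the energy. Both energies and geometries are those of OrbMol v2, which is a neural network potential. The potential approximates ωB97M-V with def2-TZVPD. A small network taught on like steps at the potential's target DFT level corrected geometries and energies alike. Gas-phase electronic energy is meant, measured from the partners' complex. The climb comes out as an activation barrier of 20.8 kcal/mol. The blind guess of 22.0 kcal/mol for the barrier came out 1.2 kcal/mol too high. The step as a whole comes with a -8.2 kcal/mol reaction energy, from start to end of the path. The start is one located arrangement of the partners, in one conformer, which need not be the lowest.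

Next, the saddle point itself. Wiberg bond orders and charges are those of GFN2-xTB. The two forming bonds show a C5-C7 bond order of 0.39 at the transition state and a C4-C1 bond order of 0.36. The old alkene bond has a C5-C4 bond order of 1.39. Around the furan carbons the computation yields a C7-C9 bond order of 1.28, a C9-C2 bond order of 1.57 and a C2-C1 bond order of 1.29.

For reference, the product has C5-C7 of length 1.56 Å at the path's product end and a C4-C1 distance of 1.57 Å at the product end of the path. Back in the optimised transition state, the bond on the ester side shows C5-C7 of length 2.07 Å at the transition state. The forecast of 2.05 Å for C5-C7 lay 0.02 Å too short. The bond on the ketone side shows a C4-C1 length of 2.13 Å at the transition state. The forecast of 2.35 Å for C4-C1 came out 0.22 Å too long.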